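`[O:3]=[C:2]1[O:8][CH2:4][CH2:1][NH:6]1`

Three ring bonds have to go: C2-N6 breaks, C2-O8 breaks and C1-C4 breaks. No new bond between previously unjoined atoms is needed. The starting molecule `[O:3]=[C:2]1[O:8][CH2:4][CH2:1][NH:6]1` is a five-membered ring in which the carbonyl carbon C2 is held between N6 and O8, while the two methylene carbons C1 and C4 close the ring on the other side. Cutting the three bonds leaves three fragments. C4 stays with O8, and C4-O8 rises to a double bond, which gives `C=O`. C1 stays with N6, and N6-C1 rises to a double bond, which gives `C=N`. C2 keeps only O3 and departs as `[C-]#[O+]`, with C2-O3 rising to a triple bond. The whole change is written `[O:3]=[C:2]1[O:8][CH2:4][CH2:1][NH:6]1>>[O:8]=[CH2:4].[NH:6]=[CH2:1].[O+:3]#[C-:2]`. At the saddle point the reacting atoms form a ring of five atoms.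

The saddle point and the minima on both sides were optimised at one level; each other level enters as a single point on those same structures. Before any energy is quoted the convention has to be fixed: the level is B3LYP-D3(BJ)/def2-SVP in the gas phase and the energies are given in electronic energy, unless something else is named; a barrier is counted from the minimum at the reactant end of the path.

How high is the climb to a point where three ring bonds are being given up in the same step? And how much does that number move when the level is changed while the structures are kept? The shifts come before the barriers, and the levels are taken in the order of their names.

The dispersion-free variant with the same basis set is taken up at the start: in electronic energy in the gas phase, the change from B3LYP-D3(BJ)/def2-SVP to B3LYP/def2-SVP//B3LYP-D3(BJ)/def2-SVP moves the barrier, counted from the minimum at the reactant end of the path, by 0.4 kcal/mol, which counts as about the same. Next comes a level that differs in both name and basis set: in electronic energy in the gas phase, the change from B3LYP-D3(BJ)/def2-SVP to M06-2X/def2-TZVP//B3LYP-D3(BJ)/def2-SVP raises the barrier, counted from the minimum at the reactant end of the path, by 5.9 kcal/mol. The remaining level is treated in the same way: in electronic energy in the gas phase, the change from B3LYP-D3(BJ)/def2-SVP to ωB97M-V/def2-TZVP//B3LYP-D3(BJ)/def2-SVP raises the barrier, counted from the minimum at the reactant end of the path, by 5.2 kcal/mol.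

With the shifts in hand, the barriers themselves can be set side by side in the same order. The calculation gives them as follows in one line: keeping the structures of the saddle point and of the minima on both sides as B3LYP-D3(BJ)/def2-SVP gave them, the barrier in electronic energy above the minimum at the reactant end of the path in the gas phase is 95.7 kcal/mol at B3LYP-D3(BJ)/def2-SVP, 96.1 kcal/mol at B3LYP/def2-SVP, 101.6 kcal/mol at M06-2X/def2-TZVP and 101.0 kcal/mol at ωB97M-V/def2-TZVP.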